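Notes on the azide and alkyne pair, structures before numbers. Groups at the reacting atoms, straight from the drawing of `N#Cc1cccc([N:2]=[N+:6]=[N-:1])c1.c1coc([C:8]#[CH:9])n1>>N#Cc1cccc(-[n:2]2[n:6][n:1][cH:9][c:8]2-c2ncco2)c1`: N2 of the azide sits directly on a benzene ring, and a cyano group stands meta to it on that ring. N6 carries the formal plus charge, and N1 carries the formal minus charge and no substituent. On the alkyne, C8 bears a five-membered ring with one oxygen and one nitrogen, joined through the ring carbon between those two atoms, while C9 is the terminal carbon and bears one hydrogen. Nothing is drawn as leaving: the product holds every atom of both partners. Two bonds form, N2-C8 and N1-C9. The product has a new five-membered ring with three nitrogens and two carbons. In it the aryl group on N2 and the heterocycle on C8 stand on neighbouring ring atoms, and C9 keeps its hydrogen.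

The step drawn here, read from left to right, is a 1,3-dipolar cycloaddition of an azide to an alkyne.

The saddle point and the minima on both sides were optimised at B3LYP-D3(BJ)/def2-SVP. Every other level in these notes is a single point on those geometries. Open questions for later me: how high is the barrier at the geometry's own level, what does each single point give for it, and what does each give for the reaction energy?

The setting, unless another is named: electronic energy, B3LYP-D3(BJ)/def2-SVP, the gas phase, with a barrier measured from the separated molecules. For the geometry's own level, the calculation gives an 11.3 kcal/mol barrier at B3LYP-D3(BJ)/def2-SVP in the gas phase, in electronic energy, above the separated molecules. The reaction itself comes out as a -72.5 kcal/mol reaction energy at B3LYP-D3(BJ)/def2-SVP in the gas phase, in electronic energy, between the separate, relaxed molecules of the two sides.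

Now B3LYP/6-31G(d) on those structures: what does it give? That single point yields an 18.0 kcal/mol barrier at B3LYP/6-31G(d)//B3LYP-D3(BJ)/def2-SVP in the gas phase, in electronic energy, above the separated molecules. Its figure for the reaction is a -67.0 kcal/mol reaction energy at B3LYP/6-31G(d)//B3LYP-D3(BJ)/def2-SVP in the gas phase, in electronic energy, between the separate, relaxed molecules of the two sides. In electronic energy in the gas phase, the change from B3LYP-D3(BJ)/def2-SVP to B3LYP/6-31G(d)//B3LYP-D3(BJ)/def2-SVP raises the barrier, counted from the separated molecules, by 6.7 kcal/mol.

And PBE0-D3(BJ)/def2-SVP? This one comes to an 11.5 kcal/mol barrier at PBE0-D3(BJ)/def2-SVP//B3LYP-D3(BJ)/def2-SVP in the gas phase, in electronic energy, above the separated molecules. For the reaction it has a -81.4 kcal/mol reaction energy at PBE0-D3(BJ)/def2-SVP//B3LYP-D3(BJ)/def2-SVP in the gas phase, in electronic energy, between the separate, relaxed molecules of the two sides. In electronic energy in the gas phase, the change from B3LYP-D3(BJ)/def2-SVP to PBE0-D3(BJ)/def2-SVP//B3LYP-D3(BJ)/def2-SVP moves the barrier, counted from the separated molecules, by 0.2 kcal/mol: the two values count as about the same.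

Two levels remain, with one functional and two basis sets between them. What does ωB97X-D/def2-SVP give? Here the calculation arrives at a 15.6 kcal/mol barrier at ωB97X-D/def2-SVP//B3LYP-D3(BJ)/def2-SVP in the gas phase, in electronic energy, above the separated molecules. The reaction stands at a -79.2 kcal/mol reaction energy at ωB97X-D/def2-SVP//B3LYP-D3(BJ)/def2-SVP in the gas phase, in electronic energy, between the separate, relaxed molecules of the two sides. In electronic energy in the gas phase, the change from B3LYP-D3(BJ)/def2-SVP to ωB97X-D/def2-SVP//B3LYP-D3(BJ)/def2-SVP raises the barrier, counted from the separated molecules, by 4.3 kcal/mol.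

The last single point, again on the structures from the start of these notes, comes out with a 19.3 kcal/mol barrier at ωB97X-D/def2-TZVP//B3LYP-D3(BJ)/def2-SVP in the gas phase, in electronic energy, above the separated molecules. For the reaction it has a -71.5 kcal/mol reaction energy at ωB97X-D/def2-TZVP//B3LYP-D3(BJ)/def2-SVP in the gas phase, in electronic energy, between the separate, relaxed molecules of the two sides. In electronic energy in the gas phase, the change from B3LYP-D3(BJ)/def2-SVP to ωB97X-D/def2-TZVP//B3LYP-D3(BJ)/def2-SVP raises the barrier, counted from the separated molecules, by 8.0 kcal/mol.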